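In the alcohol methanol, `[CH3:9][OH:7]`, C9 bears three hydrogens, H9 among them, and the oxygen O7, which in turn bears H7. In the imine `C[C:5](C)=[N:8]c1ccc(C#N)cc1`, C5 carries two methyl groups and a double bond to N8, N8 carries a benzene ring with a cyano group para to it, and neither C5 nor N8 bears a hydrogen. The step is drawn as `[CH3:9][OH:7].C[C:5](C)=[N:8]c1ccc(C#N)cc1>>[CH2:9]=[O:7].C[CH:5](C)[NH:8]c1ccc(C#N)cc1`. The step drawn here, read from left to right, is an uncatalysed transfer of two hydrogens from an alcohol to an imine. The product side holds formaldehyde, `[CH2:9]=[O:7]`, and the amine `C[CH:5](C)[NH:8]c1ccc(C#N)cc1`. H9 passes from C9 to C5: H9-C9 breaks and H9-C5 forms. H7 passes from O7 to N8: O7-H7 breaks and H7-N8 forms. The atoms that lose hydrogen, C9 and O7, are bonded to each other, as are the atoms that receive it, C5 and N8. C9-O7 rises to a double bond, and C5-N8 drops to a single bond. In formaldehyde, C9 bears two hydrogens and O7 bears none. In the amine, C5 bears the former H9, both methyl groups and N8, and N8 bears the former H7, C5 and the ring. Both levels are run on one set of geometries, from B3LYP-D3(BJ)/def2-SVP; each reaction energy is taken between the separate, relaxed molecules of the two sides; all energies are electronic energies in the gas phase. For this step the calculation gives a reaction energy of -3.9 kcal/mol at B3LYP-D3(BJ)/def2-SVP and of -1.0 kcal/mol at ωB97M-V/def2-TZVP, a shift of +2.9 kcal/mol. Within the class, over 168 counted steps, the median shift is +1.7 kcal/mol, with eight of ten between +0.2 kcal/mol and +2.8 kcal/mol; this step is among those counted and lies over that span. For a further step in this class, add 1.7 kcal/mol to its reaction energy at B3LYP-D3(BJ)/def2-SVP to estimate the one at ωB97M-V/def2-TZVP; the margin is 1.5 kcal/mol, that span's farthest reach from its median; such a margin covers the move from one level to the other and says nothing of the error left at the second. Applied to this step, the rule turns -3.9 kcal/mol into -2.2 kcal/mol (plus 1.7 kcal/mol); at ωB97M-V/def2-TZVP the calculation gives -1.0 kcal/mol, 1.2 kcal/mol away, inside the margin; a step beyond the span's end nearer the median can still lie inside the margin, which is the span's longer side.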